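How high is the barrier for this step, and what shape does the complex take on the way over it? The step is drawn as `[Pd+:2]([c:1]1nc2c(nc(N3CCNCC3)nc2nc1N(C)C)N1CCCC1)(<-[P:4](C(C)C)(C(C)C)C(C)C)<-[OH:3][B-:6]1([c:5]2ccc(F)cc2)OCCO1>>[Pd:2]([c:1]1nc2c(nc1N(C)C)nc(N1CCNCC1)nc2N1CCCC1)(<-[OH:3][B:6]1OCCO1)(<-[P:4](C(C)C)(C(C)C)C(C)C)[c:5]1ccc(cc1)F`.

A neural network potential named OrbMol v2 produced both energies and geometries. At the start, palladium Pd2 carries a positive charge and holds a fused heteroaromatic ring system through C1. That ring system bears a dimethylamino group, a pyrrolidine ring attached through its nitrogen and a piperazine ring attached through its nitrogen. Pd2 also takes electrons from two donors, P4 and O3. P4 belongs to triisopropylphosphine. O3 is a hydroxy oxygen that bridges Pd2 and B6, and B6 carries a negative charge. Besides O3, B6 holds a fluorophenyl ring through C5 and the oxygens of a ring closed by an ethylene chain.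

The group that travels is the fluorophenyl ring. What happens here is the transmetalation of an aryl boronate to palladium. The bond Pd2-C5 is completed, and C5-B6 is lost.

The drawing leaves some matters open. Does C5 reach Pd2 before the step begins? C5 already touches Pd2 at the start, though the drawing shows no bond between the two. How do the groups on palladium stand to one another? Around Pd2, C5 faces P4 and O3 faces C1 at the transition state. How far along is the transfer at the top of the barrier? In the form it leaves Pd2-C5 is 2.32 Å, at the transition state 2.14 Å, in the form it reaches 2.04 Å. C5-B6 runs from 1.64 Å in the form it leaves to 2.03 Å in the transition state. The angle C5-Pd2-O3 reads 80° at the saddle, against 69° in the form it leaves and 89° in the form it reaches. In the form it leaves Pd2-O3 is 2.14 Å, at the transition state 2.17 Å. And what becomes of boron? B6-O3 moves from 1.56 Å through 1.46 Å at the transition state to 1.39 Å. The total of the angles between the oxygens at B6 goes from 324° in the form it leaves to 342° in the transition structure and to 360° in the form it reaches.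

The potential was built to copy ωB97M-V in def2-TZVPD. The energies now answer the opening question. Energies are gas-phase electronic energy, measured from the first minimum. The path crosses a saddle point 12.0 kcal/mol above the start. The barrier is that of a single starting conformer. End minus start comes to 0.1 kcal/mol, and the two count as level. This is one step of the cycle, from a complex treated as already formed.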